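The groups around the reacting atoms can be read off the drawing `n1cc(CNc2c(C(=O)Nc3ccccc3)cnc(N(C[CH:2]=[CH2:5])C(=O)NCC)[c:8]2)ccc1>>n1cc(c([c:8]2[C@@H:2]([CH2:5])CN(C(NCC)=O)c12)NCc1cnccc1)C(Nc1ccccc1)=O`. In the reactant, C8 is a carbon of the pyridine ring that carries an unpaired electron and bears no hydrogen. One ring neighbour of C8 holds the urea nitrogen, and the other holds the amino group with its pyridylmethyl substituent. The urea nitrogen also bears the allyl group, whose inner carbon C2 is double-bonded to the terminal carbon C5.

Which bonds have to change? C2 and C8 are unbonded in the reactant and bonded in the product, so C2-C8 forms. C5-C2 becomes single, and the unpaired electron stands on C5 in the product. The drawing shows a five-membered ring closure by an aryl radical onto an allyl group.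

How long are these two bonds at the transition state? The calculation finds C2-C8 of length 2.32 Å at the transition state, alongside a C5-C2 distance of 1.35 Å in the transition state.

What do the neighbouring structures offer for comparison? The allyl group of the reactant has C5-C2 at 1.32 Å at the reactant end. The ring-closed structure has C2-C8 of length 1.52 Å at the product end of the path, alongside a C5-C2 distance of 1.49 Å at the path's end.

How high is the barrier to this ring closure? For the energies, values are gas-phase electronic energy, measured from the path's first minimum. Both energies and geometries were taken from the neural network potential OrbMol v2. The closure of the ring faces a barrier of 3.6 kcal/mol. A single starting conformer lies behind the barrier.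

And where does the step finish? The calculation closes it with a -32.8 kcal/mol reaction energy, between the minima at either end. The potential imitates ωB97M-V/def2-TZVPD.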